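Take the phenyl case, drawn here as a whole: `c1ccc([N+:9](=[CH2:4])[O-:1])cc1.COC[C:3]#[C:2]C>>COC[C:3]1=[C:2](C)[CH2:4][N:9](c2ccccc2)[O:1]1`. Look at N9 in that drawing. It carries a formal plus charge, it holds O1 with a formal minus charge, and it is double-bonded to C4, a methylene end. The phenyl ring sits directly on N9. On the other partner, `C[C:2]#[C:3]COC`, the triple bond runs between C2 and C3. You will find a methyl group on C2 and a methoxymethyl chain on C3.

What has to happen to these atoms? You can read it straight off the product, `COC[C:3]1=[C:2](C)[CH2:4][N:9](c2ccccc2)[O:1]1`. Two new bonds form, C4-C2 and O1-C3, and they close a ring of five atoms: O1, N9, C4, C2 and C3. C4-N9 drops to a single bond. The triple bond C2-C3 drops to a double bond inside the new ring. Notice how the partners meet: the oxygen goes to the carbon with the methoxymethyl chain, and the methylene end goes to the carbon with the methyl group. N9 takes no new bond, and its group stays where it was.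

Those changes are shared by all four members, and the alkyne is the same in each. Only the group on N9 varies. What do you swap in? The nitrone `[CH2:4]=[N+:9]([O-:1])CC(=O)OC` has a (methoxycarbonyl)methyl group on N9, the nitrone `C=CC[N+](=C)[O-]` has an allyl group, and the nitrone `C=[N+]([O-])C1CC1` has a cyclopropyl group. Here is the same change drawn for the ester-bearing nitrone, so that you can check the labels for yourself: `COC(=O)C[N+:9](=[CH2:4])[O-:1].COC[C:3]#[C:2]C>>COC[C:3]1=[C:2](C)[CH2:4][N:9](CC(=O)OC)[O:1]1`.

Where does each group touch the reacting atoms? Always at the same place: on N9, the atom between C4 and O1, and always through one carbon. Sort the members by that carbon. In the phenyl member and the cyclopropyl member it is a ring carbon, one of six in a benzene ring and one of three in a three-membered ring. In the (methoxycarbonyl)methyl member and the allyl member it is a methylene carbon, and what sets the group apart stands on the next atom out: an ester carbonyl in one, a carbon-carbon double bond in the other. That gives you two pairs as drawn.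

What does the group do to the barrier? Before any number, here is what a forecaster reasoned from the structures alone. The forecaster reasoned that the phenyl ring would conjugate with the nitrone and stabilise the starting material. It reasoned that the nitrone would lose that conjugation on bending toward the transition state, and that this would cost energy. The forecaster expected that the phenyl member would have the highest barrier. The forecaster thought that the cyclopropyl group would act as a weaker version of the same thing, and that its barrier would be second highest. The forecaster judged that the allyl group would leave the nitrone unperturbed, and that its barrier would be middling. The forecaster argued that the ester carbonyl would withdraw electron density and make the nitrone a better acceptor toward the alkyne. It expected that this would give the (methoxycarbonyl)methyl member the lowest barrier of the four.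

Now to the calculation. The setting, unless another is named: electronic energy, ωB97M-V/def2-TZVP//B3LYP-D3(BJ)/def2-SVP, the gas phase, with a barrier measured from the separated molecules.

How high are the four climbs? The blind forecast that the barriers would rise in the order the (methoxycarbonyl)methyl member, the allyl member, the cyclopropyl member and the phenyl member does not hold: in rising order of the barrier in electronic energy above the separated molecules at ωB97M-V/def2-TZVP//B3LYP-D3(BJ)/def2-SVP in the gas phase: the (methoxycarbonyl)methyl member, 9.8 kcal/mol, and the phenyl member, 10.4 kcal/mol, about the same; the allyl member, 12.5 kcal/mol; the cyclopropyl member, 14.2 kcal/mol. The whole series covers a range of 4.4 kcal/mol between the lowest and the highest value of the barrier in electronic energy above the separated molecules at ωB97M-V/def2-TZVP//B3LYP-D3(BJ)/def2-SVP in the gas phase in the series. The geometry calculations carry barriers of their own, and these show a range of 6.6 kcal/mol between the lowest and the highest value of the barrier in electronic energy above the separated molecules at B3LYP-D3(BJ)/def2-SVP in the gas phase in the series.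

Next, the transition states themselves. By bond order is meant the Wiberg bond order in the IAO basis, by charge the IAO charge, at B3LYP-D3(BJ)/def2-SVP. Where on the path do they stand? The transition state is early in all four members.

How far have the two new bonds come at that point? Take them member by member. C4-C2 has covered 34% of the way to its product bond order at the transition state of the phenyl member, and O1-C3 has covered 25% of the way to its product bond order. Then C4-C2 has covered 34% of the way to its product bond order at the transition state of the (methoxycarbonyl)methyl member, and O1-C3 has covered 27% of the way to its product bond order. Now C4-C2 has covered 35% of the way to its product bond order at the transition state of the allyl member, and O1-C3 has covered 27% of the way to its product bond order. And C4-C2 has covered 38% of the way to its product bond order at the transition state of the cyclopropyl member, and O1-C3 has covered 28% of the way to its product bond order.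

What do the atoms carry there? Look at O1, the atom with the formal minus charge in your drawings. The saddle points show a charge of -0.46 e on O1 at the transition state of the phenyl member and a charge of -0.44 e on O1 at the transition state of the (methoxycarbonyl)methyl member. The other two have a charge of -0.45 e on O1 at the transition state of the allyl member and a charge of -0.45 e on O1 at the transition state of the cyclopropyl member. Now go across to C3, the atom that receives O1. There you find a charge of -0.02 e on C3 at the transition state of the phenyl member and a charge of -0.03 e on C3 at the transition state of the (methoxycarbonyl)methyl member. The remaining two show a charge of -0.02 e on C3 at the transition state of the allyl member and a charge of -0.02 e on C3 at the transition state of the cyclopropyl member.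

One more quantity to try: what separates the two sides of each reaction in energy? In rising order of the reaction energy in electronic energy between the separate, relaxed molecules of the two sides at ωB97M-V/def2-TZVP//B3LYP-D3(BJ)/def2-SVP in the gas phase: the (methoxycarbonyl)methyl member, -53.9 kcal/mol; the phenyl member, -52.6 kcal/mol; the allyl member, -50.5 kcal/mol, and the cyclopropyl member, -50.2 kcal/mol, about the same. Does the reaction energy go along with the barrier here? Among the four members, in every pair that differs in both, the lower barrier in electronic energy above the separated molecules at ωB97M-V/def2-TZVP//B3LYP-D3(BJ)/def2-SVP in the gas phase goes with the lower reaction energy between the separate, relaxed molecules of the two sides; in one further pair the barrier differs though the reaction energy does not.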